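Note to self, starting at the reactant end of the path: nothing has changed yet, and every bond is still as drawn on the left. The whole step as drawn: `Clc1ccccc1[C:4]([CH:5]=[C:8]=[O:3])=[O:2].C[C:6]#[C:7]C>>C[c:6]1[o:2][c:4](-c2ccccc2Cl)[cH:5][c:8](=[O:3])[c:7]1C`.

The step drawn here, read from left to right, is a [4+2] cycloaddition of an alpha-oxoketene with an alkyne to a 4H-pyran-4-one.

Left side, one molecule at a time. `Clc1ccccc1[C:4]([CH:5]=[C:8]=[O:3])=[O:2]` is the alpha-oxoketene. Its chain runs from the aryl ring through C4 and C5 to C8. C4 is a ketone carbon, double-bonded to O2. C5 carries one hydrogen, has a single bond to C4 and a double bond to C8. C8 is the ketene carbon, with double bonds to C5 and to O3. The aryl group on C4 is a phenyl ring with a chlorine on the ring position next to the one that carries C4. `C[C:6]#[C:7]C` is the alkyne: C6 and C7 share a triple bond, and each bears one methyl group.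

Now the right side, `C[c:6]1[o:2][c:4](-c2ccccc2Cl)[cH:5][c:8](=[O:3])[c:7]1C`. Two bonds form: O2-C6 and C8-C7. Nothing breaks outright; everything else is a change of bond order. O2-C4 drops to a single bond. C5-C8 drops to a single bond. C4-C5 rises to a double bond. C6-C7, triple on the left, is a double bond on the right.

Walk round the new connections: O2 to C4, C4 to C5, C5 to C8, C8 to C7, C7 to C6, C6 back to O2. A ring of six atoms closes, with O2 as its one oxygen and O3 outside it on C8.

What each of these atoms bears, as drawn: C6 and C7 each have their methyl group, so both new bonds end on a methyl-bearing alkyne carbon. C4 has the chlorophenyl group. C5 has its hydrogen and nothing else. C8 has O3 and no other substituent. O2 carries no group at all, and its new partner is C6.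

At B3LYP-D3(BJ)/def2-SVP in the gas phase: electronic energies, counted from the complex of the two partners; a bond's progress is the share made of its change in Wiberg bond order between the path's two ends. This step's barrier is 20.6 kcal/mol and its reaction energy -53.7 kcal/mol. At the saddle point O2-C6 measures 2.39 Å (bond order 0.11) and C8-C7 measures 1.86 Å (bond order 0.49). On the mean the two forming bonds have come 28% of their way at the saddle point; the 102 steps of its class computed alike show a median of 24%, eight of ten between 15% and 27%: this step lies at the upper edge of that span, within a point of its end. Cut in two at their median reaction energy, -58.8 kcal/mol, these steps part so: the more downhill half has its saddle points at a median of 21%, the other half at 26%: in this class the bonds have come less far at the saddle points of the more downhill steps; this step is of the less downhill half. Three classes, computed alike and ordered by their median reaction energies, each with that median and, behind it, the median of how far the bonds have come at its saddle points: this step's class, 102 steps: -58.8 kcal/mol, 24%; a Diels-Alder reaction of an azine with an alkene, 219 steps: -6.8 kcal/mol, 42%; a loss of dihydrogen from a five-membered ring (a 1,4-elimination across the ring), 159 steps: +9.0 kcal/mol, 47%. Over the steps of this step's class the bond in O2-C6's place is the further along at the saddle point in 0 of every 100, the one in C8-C7's place in 81; in 19 the two are level or no call can be made; in this step C8-C7 is the further along. Eight of ten or more of the steps of this step's class keep within 9 points of its median; allow for as much on a next step of the class; less far the more downhill that next step is. At the more reliable ωB97M-V/def2-TZVP the median reaction energy for the Diels-Alder reaction of an azine with an alkene would be about -13 kcal/mol in place of -6.8 kcal/mol.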